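Which bonds have to be made and broken in `COC[N:5]=[N+:3]=[N-:6].Fc1ccccc1[C:2]#[CH:7]>>COC[n:5]1[n:3][n:6][cH:7][c:2]1-c1ccccc1F`, and what is each molecule in it?

N5-C2 and N6-C7 are the two bonds to make, each joining a nitrogen of one molecule to a carbon of the other. The step drawn here, read from left to right, is a 1,3-dipolar cycloaddition of an azide to an alkyne. Take the left side one molecule at a time. `COC[N:5]=[N+:3]=[N-:6]` is methoxymethyl azide: a methyl group on oxygen, that oxygen on a methylene carbon, and that carbon on N5 of a chain of three nitrogens, N5, N3 and N6, joined by two double bonds, with a formal plus charge on N3 and a formal minus charge on N6. `[CH:7]#[C:2]c1ccccc1F` is a fluorobenzene with an ethynyl group on the ring carbon next to the one bearing fluorine. Its triple bond runs between C2 and C7: C2 is the alkyne carbon attached to the ring, and C7 is the terminal carbon, with one hydrogen.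

On the right stands one molecule, `COC[n:5]1[n:3][n:6][cH:7][c:2]1-c1ccccc1F`, built on a triazole, a ring of five atoms running N5, N3, N6, C7, C2 and closing back on N5. Its formal charges are gone. As for breaking, nothing is cut apart: the triple bond and the two double bonds of the left side give way to ring bonds. N3 and N6 carry no substituent; the methoxymethyl group stands on N5 and the fluorophenyl ring on C2, adjacent ring atoms, and the hydrogen on C7.

By reaction energy is meant the difference between the separate, relaxed molecules of the two sides; the geometries come from B3LYP-D3(BJ)/def2-SVP and stay the same at both levels; electronic energies in the gas phase are used throughout. From M06-2X/def2-TZVP to ωB97M-V/def2-TZVP this step's reaction energy goes from -71.3 kcal/mol to -74.7 kcal/mol: a shift of -3.4 kcal/mol. In this class, with 427 steps counted, shifts run from -4.5 kcal/mol to -3.1 kcal/mol in eight cases of ten, with a median of -3.5 kcal/mol; among those counted, this step lies inside that span. Given a further step of the class, take 3.5 kcal/mol off its reaction energy at M06-2X/def2-TZVP to estimate the one at ωB97M-V/def2-TZVP, allowing 1.0 kcal/mol, that span's farthest reach from its median; what the margin covers is the shift's spread among the counted steps, not the error of either level. Worked on this step, -71.3 kcal/mol less 3.5 kcal/mol makes -74.8 kcal/mol; the calculation at ωB97M-V/def2-TZVP has -74.7 kcal/mol, a gap of 0.1 kcal/mol, inside the margin.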